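A: How high is the barrier for this step?

B: Start from the drawing.

`[RhH2+:5]<-1<-2(<-[P:8](C)(C)CC[P:4]2(C)C)(<-[CH2:1]=[CH:7]1CNc1sc(C(c2ccc(cc2)C)=O)c(N)[n:2]1)<-[OH:3]C>>[RhH+:5]<-1(<-[OH:3]C)(<-[P:4](CC[P:8]1(C)C)(C)C)[C@@H:7]([CH3:1])CNc1[n:2]c(N)c(s1)C(=O)c1ccc(C)cc1`

As drawn, the step is an insertion of an alkene into one rhodium-hydrogen bond of a cationic dihydride.

A: What sits on the metal?

B: At the start Rh5 bears bis(dimethylphosphino)ethane and methanol. The alkene sits side-on at Rh5, and C7 carries an arm that runs through a methylene and an amine nitrogen to a thiazole ring, which bears an amino group and a para-methylbenzoyl group. The alkene starts lined up with the bond from Rh5 to H5, so no turn is in the barrier. The system bears one positive charge in all, with no counterion.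

A: What supplied the numbers?

B: The neural network potential OrbMol v2 yielded the energies and geometries.

A: Before those, retell the forecast, made with a note on the starting form, the drawing and the kind of step, and no number.

B: The forecaster took the metal for a cationic centre carrying hydrides, with a compact chelating diphosphine whose methyl groups added little crowding and pushed electron density toward those hydrides. It reasoned that the aligned alkene and the positive charge, which made that alkene electrophilic, would let H5 migrate to C1 easily. It noted that C7 would stay on the metal as a secondary alkyl bearing the aminomethyl arm, more hindered than a primary alkyl, and it charged the barrier a slight cost for that. It took the hydrogen bond from H3 to N2 to persist and to change little, though it allowed for a touch of strain at the transition state. It called the barrier low, with little reorganisation needed beyond the concerted motion. It judged the trade of bonds favourable, yet held the exothermicity to a moderate value, as the product was unsaturated, with only partial help from an agostic contact by the new methyl group. It placed the saddle point fairly early, with Rh5-H5 somewhat stretched.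

A: Now the calculation. What stands behind its energies?

B: OrbMol v2 was fitted to ωB97M-V/def2-TZVPD, and a small network taught at this level on like steps corrected the electronic energies.

A: Give me the energies, then.

B: Barriers count from the starting form, as gas-phase electronic energy. The path crosses a saddle point 3.0 kcal/mol above the start. The path began from a single starting conformer. On the barrier the forecaster named 7.0 kcal/mol, which is 4.0 kcal/mol too high. The product form faces a return barrier of 6.4 kcal/mol. The end lies 3.4 kcal/mol below the start. On the end minus the start the forecaster said -10.0 kcal/mol, which is 6.6 kcal/mol too low. The electronic energies hold no zero-point energy, and a hydrogen moves in this step.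

A: And what do the bonds at the metal do along the path?

B: C1-H5 forms while Rh5-H5 and Rh5-C1 turn into an agostic contact. At the saddle point Rh5-H5 is 1.61 Å; it is 1.58 Å in the reactant form and 1.85 Å in the product form. The guess for Rh5-H5 at the saddle, 1.72 Å, proved 0.11 Å too long. At the saddle point Rh5-C1 is 2.23 Å; it is 2.24 Å in the reactant form and 2.32 Å in the product form. C7-C1 reads 1.42 Å at the saddle point, against 1.38 Å in the reactant form and 1.50 Å in the product form. C1-H5 is 1.18 Å in the product form. The saddle-point length of C1-H5 is left out, as the method fixes it less well. At the end H5 and C1 are held by Rh5 in an agostic contact that is not drawn. The angle Rh5-H5-C1 moves from 71° in the reactant form to about 85° in the transition structure and to 97° in the product form.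

A: What happens at C7 and at the phosphorus atoms?

B: Rh5-C7 runs from 2.16 Å at the saddle to 2.07 Å in the product form. Rh5-P4 runs from 2.36 Å through 2.33 Å in the transition state to 2.23 Å. Rh5-P8 runs from 2.26 Å in the reactant form to 2.30 Å in the transition structure and to 2.36 Å in the product form.

A: And the contact between methanol and the ring?

B: The distance H3···N2 stays at 1.7 Å throughout.

A: What lies outside this path?

B: Forms with the ligands rearranged were not computed. Only this one step of the cycle was computed.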